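Student: How high is the barrier for splitting `C=C(CN)/N=C\C` into `C=N` and `C=C=NCC`, and what does the transition state look like?

Tutor: Let us begin with what a forecaster had in hand when asked the same thing. It saw the drawn structures, the list of bonds that change, the method and the medium. It saw no energy, no length and no bond order from the calculation.

The drawing itself says a good deal. With labels the step reads `C=[C:1](/[N:7]=[CH:9]\C)[CH2:5][NH2:3]>>[NH:3]=[CH2:5].C=[C:1]=[N:7][CH2:9]C`. The amine hydrogen H3 leaves its nitrogen, and N3-H3 breaks. The same hydrogen arrives at the imine carbon, and C9-H3 forms. The bond from the methylene carbon to the alkene carbon, C5-C1, breaks, and that cut divides the molecule into two fragments. C5-N3 rises to a double bond, C1-N7 rises to a double bond, and C9-N7 drops to a single bond. The reacting atoms H3, N3, C5, C1, N7 and C9 make a ring of six atoms at the transition state.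

Now the reasoning from the structures alone. The forecaster pictured a cyclic shift of electrons around that ring and expected a single transition state. The forecaster reasoned that a sigma bond is exchanged for a pi bond and that one fragment is a cumulated, energy-rich group, so it expected a costly climb. It thought that an amine hydrogen should be handed over more readily than a hydrogen on an alkane carbon, and that the new carbon-nitrogen pi bond would be strong. The forecaster concluded that the barrier should lie somewhat under that of all-carbon relatives. The forecaster argued that a fragmentation costing energy should have a transition state resembling the products, so it guessed a late one. It expected the carbon-carbon bond to be well extended there. It expected the hydrogen to sit roughly midway between its two partners, with its bond to nitrogen clearly stretched.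

Then the calculation, geometry to begin with. The carbon-carbon bond starts with C5-C1 measuring 1.52 Å at the reactant end of the path, and the optimised saddle point has C5-C1 measuring 2.18 Å at the transition state. On this distance, the forecast of 2.15 Å for C5-C1 is 0.03 Å shorter than the calculated value and counts as a hit.

The hydrogen comes next. The amine bond begins as N3-H3 measuring 1.02 Å at the reactant end of the path, and the saddle point shows N3-H3 measuring 1.30 Å at the transition state. The forecast of 1.35 Å for N3-H3 is 0.05 Å longer than the calculated value and counts as a hit. On the other side of the hydrogen the same structure has C9-H3 measuring 1.35 Å. The saddle point carries a single imaginary frequency of 1341i cm-1; of the stretching of the three forming and breaking bonds in the imaginary mode, C9-H3 makes up 49%, and of the stretching of the three forming and breaking bonds in the imaginary mode, N3-H3 makes up 49%.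

How far has each bond come? A word on the measure: bond orders are Wiberg bond orders in the IAO basis and charges are IAO charges, at B3LYP-D3(BJ)/def2-SVP. For the hydrogen transfer, N3-H3 has made 51% of its change in bond order at the transition state, and C9-H3 has made 48% of its change in bond order. For the cleavage of the skeleton, C5-C1 has made 66% of its change in bond order. Over all of them, the three forming and breaking bonds have made 55% of their change in bond order on average. Where the saddle point lies along the path is then settled: the blind forecast that the transition state would be late does not hold: the saddle point is central.

That leaves the height, which was your opening question. The convention must be fixed here: unless something else is named, an energy here is an electronic energy at ωB97M-V/def2-TZVP on geometries from B3LYP-D3(BJ)/def2-SVP in the gas phase, and a barrier is counted from the minimum at the reactant end of the path. The two ends of the path are separated by a reaction energy in electronic energy between the minima at the two ends of the path at ωB97M-V/def2-TZVP//B3LYP-D3(BJ)/def2-SVP in the gas phase that comes to 27.6 kcal/mol. For the climb itself the calculation finds a barrier of 62.1 kcal/mol in electronic energy above the minimum at the reactant end of the path at ωB97M-V/def2-TZVP//B3LYP-D3(BJ)/def2-SVP in the gas phase. As to the height, the blind forecast of 42.0 kcal/mol for the barrier in electronic energy above the minimum at the reactant end of the path at ωB97M-V/def2-TZVP//B3LYP-D3(BJ)/def2-SVP in the gas phase lies 20.1 kcal/mol under the calculated value.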